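What does this tetrazole lose, which bonds change in the step, and how large a barrier belongs to it?

Start with the drawing, which tells what sits on the reacting atoms: `C[c:2]1[n:6][n:5][n:9](-c2cccc(-c3ccoc3)c2)[n:1]1>>C[C:2]#[N+:1][N-:9]c1cccc(-c2ccoc2)c1.[N:6]#[N:5]`.

The step drawn here, read from left to right, is a loss of dinitrogen from a 2,5-disubstituted tetrazole to a nitrile imine.

The reactant is a tetrazole, a five-membered ring of one carbon and four nitrogens. Two of its ring atoms carry a substituent, and the other three carry none. C2 bears a methyl group. N9 bears a phenyl ring, and that phenyl ring carries a furan ring at its meta position, joined through a furan carbon that has no bond to the furan oxygen. Read round the ring from C2: the atoms run N6, N5, N9, N1, and N1 is bonded to C2 again. The ring neighbours of C2 are N6 and N1, and those of N9 are N5 and N1, so N1 sits between the two substituted atoms, while N5 and N6 form the adjacent pair on the other side.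

Two bonds break in this step: C2-N6 and N9-N5. Both are ring bonds, so the ring opens at two places, and the pair N5 and N6 is separated from the rest. Those two atoms make up one product, `[N:6]#[N:5]`, and N5-N6 is a triple bond there. Everything else makes up the other product, the open chain `C[C:2]#[N+:1][N-:9]c1cccc(-c2ccoc2)c1`. In that chain C2 bears its methyl group and has a triple bond to N1, which carries a formal positive charge. N9 bears the substituted phenyl ring and carries a formal negative charge. The phenyl and furan rings are the same on both sides of the arrow.

In this class one molecule passes through the saddle point; level, geometries and harmonic frequencies: B3LYP-D3(BJ)/def2-SVP; an ideal gas, 298.15 K, 1 atm; barriers count from the minimum at the reactant end of the path.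

From electronic to Gibbs free energy a barrier adds three changes: zero-point energy, thermal enthalpy, and entropy times minus the temperature.

In electronic energy 39.4 kcal/mol, in free energy 35.2 kcal/mol: this reaction's correction comes to -4.2 kcal/mol.

By itself the entropy term is -1.2 kcal/mol: on one molecule's way to the saddle point, translation and nearly all rotation stay as they were.

56 reactions counted for the class: a median correction of -4.3 kcal/mol, four in five between -4.9 kcal/mol and -3.9 kcal/mol; here it lies inside that range.

Taking 4.3 kcal/mol off the electronic barrier of each of these reactions gave the one in free energy to within 0.6 kcal/mol in at least four cases in five: the margin to keep.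

39.4 kcal/mol less 4.3 kcal/mol leaves 35.1 kcal/mol; computed: 35.2 kcal/mol; the gap, 0.1 kcal/mol, lies inside the margin.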